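Exam question: follow this reaction along its computed path, from the two reactants to the ring product: `C[Si](C)(C)[CH:9]=[N+:1]=[N-:4].C1COC([C:5]#[CH:6])O1>>C[Si](C)(C)[C@H:9]1[N:1]=[N:4][CH:6]=[C:5]1C1OCCO1`.

The ring in which the bonds change has five atoms: C9, N1, N4, C6 and C5. Three of them come from the diazo compound `C[Si](C)(C)[CH:9]=[N+:1]=[N-:4]`: C9 carries the trimethylsilyl group and one hydrogen, N1 is joined to C9 and bears the formal positive charge, and N4 stands at the end of the chain with the formal negative charge. The other two come from the alkyne `[CH:6]#[C:5]C1OCCO1`: C5 carries the dioxolane ring, and C6 carries one hydrogen.

The step drawn here, read from left to right, is a 1,3-dipolar cycloaddition of a diazo compound to an alkyne.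

Closing the ring takes two new bonds, and the drawing names them: C9-C5 forms between the silyl-bearing carbon and the substituted alkyne carbon, and N4-C6 forms between the terminal nitrogen and the terminal alkyne carbon. C9-N1 is drawn double in the diazo compound and single in the ring, and C5-C6 is drawn triple in the alkyne and double in the ring. In the product `C[Si](C)(C)[C@H:9]1[N:1]=[N:4][CH:6]=[C:5]1C1OCCO1` N1 and N4 are joined by a double bond, C9 is a ring carbon with the silyl group and its hydrogen, and the dioxolane ring stays on C5.

Two conventions apply to the numbers from here on. What follows is electronic energy at B3LYP-D3(BJ)/def2-SVP in the gas phase, with each barrier counted from the complex of the two partners, wherever nothing else is named. The bond orders are of Wiberg's kind, in the IAO basis.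

The atom pairs to watch along the path are C9 with C5 and N4 with C6. 24% of the way along the stretch of the path in which the bonds change, the electronic energy at B3LYP-D3(BJ)/def2-SVP in the gas phase lies 16.2 kcal/mol above the complex of the two partners; C9-C5 measures 2.35 Å (bond order 0.21), N4-C6 measures 2.36 Å (0.18).

Where does the transition state lie? 33% of the stretch of the path in which the bonds change lies before the transition state.

How high does it stand? The calculation gives a barrier of 17.4 kcal/mol at B3LYP-D3(BJ)/def2-SVP in the gas phase, in electronic energy, above the complex of the two partners. Beside it stands a barrier of 19.9 kcal/mol at ωB97M-V/def2-TZVP//B3LYP-D3(BJ)/def2-SVP in the gas phase, in electronic energy, above the complex of the two partners.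

How far have the two forming bonds come at the transition state? Early or late is judged here by the bond orders: on average the two forming bonds have come 26% of their way at the transition state (early under 40%, late over 60%), which makes it early; the place on the way, in per cent of the stretch, is a second measure. Along the path the bonds change in one stage.

Beyond the transition state, C9 with C5 and N4 with C6 are the pairs to read once more. 76% of the way along the stretch of the path in which the bonds change, the electronic energy at B3LYP-D3(BJ)/def2-SVP in the gas phase lies 16.5 kcal/mol below the complex of the two partners; C9-C5 measures 1.69 Å (bond order 0.91), N4-C6 measures 1.80 Å (0.84).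

At 76% of that stretch the path is not yet at its end: the energy there lies 36.0 kcal/mol above the minimum at the product end of the path. The step as a whole has a -52.5 kcal/mol reaction energy at B3LYP-D3(BJ)/def2-SVP in the gas phase, in electronic energy, between the minima at the two ends of the path.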